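The bonds to be made and broken stand in `COC(=O)C[N+:5](=[CH2:4])[O-:3].C1COC([C:1]#[CH:2])O1>>COC(=O)C[N:5]1[CH2:4][C:1](C2OCCO2)=[CH:2][O:3]1`. C4-C1 and O3-C2 are the two that form. No drawn bond breaks outright: C4-N5 drops to a single bond, and C1-C2, a triple bond on the left, is a double bond on the right.

What do the two partners bring to these bonds? C4 is a methylene end bonded to N5, which bears a formal positive charge and also holds the ester chain. O3 is bonded to N5 and bears a formal negative charge. On the other partner, C2 is the terminal alkyne carbon, and C1 carries the ring with its two oxygens. In the product, N5, C4, C1, C2 and O3 are joined in a ring of five atoms, and that ring has one double bond, C1-C2.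

As drawn, from left to right, this step is a 1,3-dipolar cycloaddition of a nitrone to an alkyne.

Where do the energies of this step come from? The saddle point and the minima on both sides were optimised at B3LYP-D3(BJ)/def2-SVP in the gas phase. At the saddle point, the reacting atoms form a ring of five atoms. Every other level here is a single point on those optimised structures.

How high is the barrier at the level of the optimisation, and what does the step as a whole release? Unless something else is named, an energy here is an electronic energy at B3LYP-D3(BJ)/def2-SVP in the gas phase and a barrier is counted from the complex of the two partners. The calculation arrives at a barrier of 11.7 kcal/mol above the complex of the two partners, in electronic energy at B3LYP-D3(BJ)/def2-SVP in the gas phase. From one end of the path to the other, the step comes to a -49.9 kcal/mol reaction energy between the minima at the two ends of the path, in electronic energy at B3LYP-D3(BJ)/def2-SVP in the gas phase.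

What does the dispersion term contribute? The next level to take up is B3LYP/def2-SVP, which carries no such term. This single point yields a barrier of 14.4 kcal/mol above the complex of the two partners, in electronic energy at B3LYP/def2-SVP//B3LYP-D3(BJ)/def2-SVP in the gas phase. For the whole step, it yields a -47.2 kcal/mol reaction energy between the minima at the two ends of the path, in electronic energy at B3LYP/def2-SVP//B3LYP-D3(BJ)/def2-SVP in the gas phase. At B3LYP-D3(BJ)/def2-SVP, in electronic energy, the D3(BJ) dispersion term lowers the barrier, counted from the complex of the two partners, by 2.7 kcal/mol.

What remains is a different name altogether, ωB97X-D/def2-SVP, and the question of how far its numbers stand from those of the optimisation level. This single point delivers a barrier of 13.6 kcal/mol above the complex of the two partners, in electronic energy at ωB97X-D/def2-SVP//B3LYP-D3(BJ)/def2-SVP in the gas phase. The whole step here comes to a -55.8 kcal/mol reaction energy between the minima at the two ends of the path, in electronic energy at ωB97X-D/def2-SVP//B3LYP-D3(BJ)/def2-SVP in the gas phase. With B3LYP-D3(BJ)/def2-SVP as the reference, ωB97X-D/def2-SVP//B3LYP-D3(BJ)/def2-SVP gives a barrier, counted from the complex of the two partners, that is 1.9 kcal/mol higher, in electronic energy in the gas phase. Outside that comparison, ωB97M-V/def2-TZVP, which benchmarks usually find more accurate, gives this step a reaction energy of -51.2 kcal/mol on the same geometries.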